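`C=[C:7]=[C:8](N)[C-:4]=[NH2+:2]`

Look with me at the ring of atoms in which the bonds change: C4, C7 and C8, a ring of three reacting atoms at the saddle point. You start from `C=[C:7]=[C:8](N)[C-:4]=[NH2+:2]`. What is joined to what? C8 carries an amino group and is bonded both to C7 and to C4. C7 is the middle carbon of the cumulated pair of double bonds, with a methylene end on its other side. C4 is drawn with a negative formal charge and a double bond to N2, which is drawn with the positive one.

Now read the product, `C=[C:7]1[C:4]([NH2:2])=[C:8]1N`. What has to happen? C4-C7 forms, and that one new bond closes the ring. C8-C7 drops to a single bond. C8-C4 rises to a double bond. C4-N2 drops to a single bond, so N2 ends as a plain amino group and the formal charges are gone. The methylene end stays doubly bonded to C7, outside the ring.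

The saddle point and the minima on both sides of it were optimised at B3LYP-D3(BJ)/def2-SVP; the other levels are single points on those geometries. Before any energy, fix the convention: unless something else is named, an energy here is an electronic energy at B3LYP-D3(BJ)/def2-SVP in the gas phase, and a barrier is counted from the minimum at the reactant end of the path.

So here is what is open. How high is the barrier to this closure? And how much does that number move when the level changes?

Take the shifts to begin with, one level after another. What does the dispersion term alone do? Here, at B3LYP-D3(BJ)/def2-SVP, in electronic energy, the D3(BJ) dispersion term moves the barrier, counted from the minimum at the reactant end of the path, by 0.3 kcal/mol, which counts as about the same. Next you change the level itself, and going from B3LYP-D3(BJ)/def2-SVP to M06-2X/def2-TZVP//B3LYP-D3(BJ)/def2-SVP, in electronic energy in the gas phase, raises the barrier, counted from the minimum at the reactant end of the path, by 2.1 kcal/mol. And the last level in our row? There, going from B3LYP-D3(BJ)/def2-SVP to ωB97M-V/def2-TZVP//B3LYP-D3(BJ)/def2-SVP, in electronic energy in the gas phase, raises the barrier, counted from the minimum at the reactant end of the path, by 3.2 kcal/mol.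

Now the barriers themselves, in the same order of levels: the barrier in electronic energy above the minimum at the reactant end of the path in the gas phase, always with the saddle point and the minima on both sides as optimised at B3LYP-D3(BJ)/def2-SVP, comes to 11.3 kcal/mol at B3LYP-D3(BJ)/def2-SVP, 11.0 kcal/mol at B3LYP/def2-SVP, 13.4 kcal/mol at M06-2X/def2-TZVP and 14.4 kcal/mol at ωB97M-V/def2-TZVP.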